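`CS(=O)(=O)[N:7]=[N+:8]=[N-:3].C1COC([C:2]#[CH:5])O1`

Let us begin with what stays put. Both reactions use the same alkyne, `[CH:5]#[C:2]C1OCCO1`: C2 carries a five-membered ring with two oxygens, and C5 is the terminal carbon with its hydrogen. Both also bring the same chain of three nitrogens. Reading outward from the substituent, N7 carries the group, N8 stands in the middle and N3 is the free end. In both reactions N7-C2 and N3-C5 form, and a five-membered ring of three nitrogens and two carbons closes.

We put the methylsulfonyl member on the board: `CS(=O)(=O)[N:7]=[N+:8]=[N-:3].C1COC([C:2]#[CH:5])O1>>CS(=O)(=O)[n:7]1[n:8][n:3][cH:5][c:2]1C1OCCO1`. Beside it goes the allyl member: `C=CC[N:7]=[N+:8]=[N-:3].C1COC([C:2]#[CH:5])O1>>C=CC[n:7]1[n:8][n:3][cH:5][c:2]1C1OCCO1`.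

The one thing we change is the group on N7. In one member a sulfur is bonded to N7, and in the other a methylene carbon of the allyl group. So the change sits directly on an atom that gains a bond, and it stays there in the product, where N7 is bonded to C2.

That leaves us three questions. How high is the barrier in each member? Does either new bond run ahead of the other? And where does each reaction end?

Unless something else is named, barriers are counted from the complex of the two partners and given in electronic energy, in the gas phase, at ωB97M-V/def2-TZVP//B3LYP-D3(BJ)/def2-SVP. Taking the barrier, going from the methylsulfonyl member to the allyl member lowers the barrier in electronic energy above the complex of the two partners at ωB97M-V/def2-TZVP//B3LYP-D3(BJ)/def2-SVP in the gas phase by 2.6 kcal/mol, from 22.8 kcal/mol to 20.2 kcal/mol.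

Now we turn to the transition states, one member at a time. By bond order is meant the Wiberg bond order in the IAO basis, at B3LYP-D3(BJ)/def2-SVP. The group sits on N7. The bond to ask about now is N7-C2, and then N3-C5. Which of them has come further in the methylsulfonyl member? In the calculation, at the transition state of the methylsulfonyl member, N3-C5 and N7-C2 are about equally far along. As for the lengths, N3-C5 at the transition state of the methylsulfonyl member, 2.15 Å, is shorter than N7-C2, 2.19 Å.

We ask the same of the allyl member, and N3-C5 and N7-C2 are about equally far along at the transition state of the allyl member. Setting the two members side by side, the two members are about the same in the N7-C2 distance, the N3-C5 distance, the share of its change in bond order that N7-C2 has made and the share of its change in bond order that N3-C5 has made, all at the transition state.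

Where on the path do these saddle points stand? Here the transition state is early in both members.

We follow both paths down to the closed rings. Comparing the two ends, the reaction energy in electronic energy between the minima at the two ends of the path at ωB97M-V/def2-TZVP//B3LYP-D3(BJ)/def2-SVP in the gas phase for the methylsulfonyl member, -62.6 kcal/mol, is higher than that for the allyl member, -74.4 kcal/mol.

Now a second pair of barriers goes on the board, from the method that gave the geometries. The methylsulfonyl member has a barrier of 19.1 kcal/mol in electronic energy above the complex of the two partners at B3LYP-D3(BJ)/def2-SVP in the gas phase for the methylsulfonyl member. The allyl member has a barrier of 16.9 kcal/mol in electronic energy above the complex of the two partners at B3LYP-D3(BJ)/def2-SVP in the gas phase for the allyl member.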